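The ethoxycarbonyl member: `CCOC(=O)[C:1]1=[CH:9][O:6][C:4]1(C)C>>CCOC(=O)[C:1]([CH:9]=[O:6])=[C:4](C)C`. The propanoyl member: `CCC(=O)[C:1]1=[CH:9][O:6][C:4]1(C)C>>CCC(=O)[C:1]([CH:9]=[O:6])=[C:4](C)C`. Taken from left to right as drawn, the one reaction is a four-electron ring opening of a 2H-oxete and so is the other.

The single change between the two structures is the group on C1: the ethoxycarbonyl member carries an ethoxycarbonyl group there, the propanoyl member a propanoyl group. Each left-hand side is a four-membered ring of C1, C9, O6 and C4, with two methyl groups on C4. Each right-hand side is an open chain in which C1 bears an aldehyde group, made up of C9 and O6, and is doubly bonded to C4. Between the two sides the same bonds change in both members. The ring bond O6-C4 breaks and is gone from the right-hand side. O6-C9 rises to a double bond, the carbonyl of the aldehyde group. C1-C4 rises to a double bond. C9-C1 drops to a single bond. The varied group stands directly on C1 on both sides, so it sits on an atom whose bonds change, and next to C9 and C4. In both groups a carbonyl carbon is the point of attachment. Beyond that carbon, the ethoxycarbonyl group has an oxygen that bears an ethyl group, and the propanoyl group has the ethyl group directly; these atoms lie further off from the atoms whose bonds change.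

Right-hand side less left-hand side, taken between the reactant and the product, each at its lowest located minimum: that is either member's reaction energy; only the medium changes; the reaction energies stay electronic and at B3LYP-D3(BJ)/def2-SVP; lower means further towards the negative; at 1.0 kcal/mol or less apart, two reaction energies are too close to call; the structures of reactants and products were optimised once, in the gas phase, and both media use them. The reaction energies in the gas phase are -18.7 kcal/mol (the ethoxycarbonyl member) and -16.0 kcal/mol (the propanoyl member), so that the ethoxycarbonyl member lies 2.7 kcal/mol lower. In a conductor-like polarizable continuum model of acetonitrile, -18.9 kcal/mol is computed as the reaction energy of the ethoxycarbonyl member, -17.0 kcal/mol as that of the propanoyl member; the two differ by 1.9 kcal/mol, with the ethoxycarbonyl member the lower. Run the propanoyl member's reaction forwards and the ethoxycarbonyl member's backwards, on paper: the energy of that exchange is the propanoyl member's reaction energy less the ethoxycarbonyl member's. The step from the gas phase to the conductor-like model of acetonitrile changes the reaction energy of the ethoxycarbonyl member by -0.2 kcal/mol and that of the propanoyl member by -1.0 kcal/mol; the difference reads +2.7 kcal/mol in the gas phase and +1.9 kcal/mol in the conductor-like model of acetonitrile and so changes by 0.8 kcal/mol. The count for this class covers 368 pairs built from 264 reactions: this change of medium shifts a reaction energy by 1.0 kcal/mol and the difference within a pair by 0.6 kcal/mol, median sizes; in eight pairs out of ten the difference changes by at most 1.1 kcal/mol; ranking is possible in the gas phase for 303 pairs: in the conductor-like model of acetonitrile the ranking comes out the same in 289, opposite in none, too close to call in 14; this pair was itself counted. In the case of one more pair from this class, estimate the difference in the conductor-like model of acetonitrile by the one in the gas phase; eight times out of ten the two lie within 1.1 kcal/mol; the ranking is kept in 289 of 303 ranked pairs; single reaction energies are shifted more, but less than twice as much: 1.0 kcal/mol against 0.6 kcal/mol in the median; the 1.1 kcal/mol reflects how the differences scatter, not how accurate the continuum model is. For this pair the rule is off by 0.8 kcal/mol, a miss within the 1.1 kcal/mol that covers eight pairs in ten; the ethoxycarbonyl member stays the lower member, in the gas phase and in the conductor-like model of acetonitrile.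

How often such an estimate holds was counted on some computed cases of the class; for further cases it may hold less often.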